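We put the step on the board: `C/[N+:5]([CH2-:7])=[CH:2]\[C:1](C)=O.FC(F)[C:3]#[CH:4]>>C[N:5]1[CH2:7][CH:4]=[C:3](C(F)F)[C@H:2]1[C:1](C)=O`. Look at what sits on the reacting atoms. C2 carries one hydrogen and the acetyl group, attached through its carbonyl carbon C1. C7 is a methylene end with the formal negative charge. Between them stands N5, which carries a methyl group and the formal positive charge, and which is drawn with a double bond to C2. On the other partner, C3 carries the difluoromethyl group, and C4 is the terminal alkyne carbon with its one hydrogen. As drawn, from left to right, this step is a 1,3-dipolar cycloaddition of an azomethine ylide to an alkyne.

Two bonds form, C2-C3 and C7-C4. Each joins an end of one partner to an end of the other, so a ring closes through N5. C3-C4 is drawn triple on the left and double on the right, and C2-N5 goes from double to single. In the drawn product, C2 holds on to its acetyl group and is a stereocentre, and it stands next to C3 with the difluoromethyl group. C7 stands next to C4, which keeps its hydrogen. N5 keeps its methyl group and carries no formal charge on the right.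

We want to follow these two new bonds along the path, and to know how high the climb is. Here the level is B3LYP-D3(BJ)/def2-SVP in the gas phase, energies are told in electronic energy and a barrier is measured from the complex of the two partners, save where something else is named. Bond orders are Wiberg bond orders in the IAO basis.

We begin by looking at the gaps C2-C3 and C7-C4. 2% of the way along the stretch of the path in which the bonds change, the electronic energy at B3LYP-D3(BJ)/def2-SVP in the gas phase lies 2.8 kcal/mol above the complex of the two partners; C2-C3 measures 2.90 Å (bond order 0.05), C7-C4 measures 2.79 Å (0.06).

Where does the transition state lie? The transition state lies at 33% of the stretch of the path in which the bonds change.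

How high is the barrier? The calculation finds a barrier that comes to 5.8 kcal/mol in electronic energy above the complex of the two partners at B3LYP-D3(BJ)/def2-SVP in the gas phase. Beside it stands a barrier that comes to 6.8 kcal/mol in electronic energy above the complex of the two partners at ωB97M-V/def2-TZVP//B3LYP-D3(BJ)/def2-SVP in the gas phase.

How far have the bond changes come at the transition state? Judged by how far the bond changes have come at the transition state, 22% on average (under 40% early, over 60% late), the transition state is early; the per cent of the stretch says where it lies on the way, which is another measure. Along the path the bonds change in one stage.

Now we look at C2-C3 and C7-C4 again. 99% of the way along the stretch of the path in which the bonds change, the electronic energy at B3LYP-D3(BJ)/def2-SVP in the gas phase lies 46.0 kcal/mol below the complex of the two partners; C2-C3 measures 1.66 Å (bond order 0.89), C7-C4 measures 1.54 Å (0.99). At 99% of that stretch the path is not yet at its end: the energy there lies 16.1 kcal/mol above the minimum at the product end of the path. The step has a -62.1 kcal/mol reaction energy in electronic energy between the minima at the two ends of the path at B3LYP-D3(BJ)/def2-SVP in the gas phase.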